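How far along its path does the saddle point of this step lie, and where does that stand among steps of its kind?

Let us begin at the reactant end of the path, where every bond is still as drawn on the left of the reaction: `COC[N+:9]([CH-:2][CH:4]=[CH2:3])=[CH2:1]>>COC[N:9]1[CH:2]=[CH:4][CH2:3][CH2:1]1`. The step drawn here, read from left to right, is a 1,5-electrocyclisation of a C-vinyl azomethine ylide.

Take the reactant `[CH2:3]=[CH:4][CH-:2][N+:9](=[CH2:1])COC` atom by atom. N9 carries the formal positive charge and has three neighbours: the methylene end C1, joined to it by a double bond; C2, which carries the formal negative charge and one hydrogen; and the carbon of a methoxymethyl group. C2 is also bonded to C4, which has one hydrogen, and C4 is joined by a double bond to the methylene end C3. Read along the chain, the atoms run C1, N9, C2, C4, C3, with a methylene at each end. The methoxymethyl group on N9 is the one substituent on this chain, and its oxygen stands one carbon away from N9. C1 and C3 bear two hydrogens each, and C2 and C4 bear one each.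

Now for what changes. The two methylene ends of the chain meet, so a ring closes: C1-C3 forms, and it is the one new bond of the step. In the same step, C2-C4 rises to a double bond, N9-C1 drops to a single bond, and C4-C3 drops to a single bond. No bond breaks: these three are changes of order.

That brings us to the other end of the path. The product `COC[N:9]1[CH:2]=[CH:4][CH2:3][CH2:1]1` carries no formal charge. It is a five-membered ring holding one nitrogen and one carbon-carbon double bond. In it, N9 has three single bonds, to C1, to C2 and to the methoxymethyl group. C2 and C4 form the double bond of the ring, and C3 and C1 are the two ring methylenes, joined to each other by the new bond.

Counted from the minimum at the reactant end of the path, the energies are electronic, at B3LYP-D3(BJ)/def2-SVP in the gas phase; how far a bond has come is measured by the share made of its change in Wiberg bond order from end to end of the path. The step has a barrier of 10.7 kcal/mol and a reaction energy of -38.5 kcal/mol. At the saddle point C1-C3 measures 2.47 Å (bond order 0.45). There the forming bond has come 33% of its way; in its class, 95 steps computed alike, the median is 31% and eight of ten lie between 30% and 33%: this step lies at the upper edge of that span, within a point of its end. Cut in two at their median reaction energy, -40.9 kcal/mol, these steps stand so: the more downhill half has its saddle points at a median of 31%, the other half at 32%: within a point of each other: in this class the two halves do not part; this step is of the less downhill half. Three classes, computed alike and ordered by their median reaction energies, each with that median and, behind it, the median of how far the bonds have come at its saddle points: this step's own class, 95 steps: -40.9 kcal/mol, 31%; 170 steps of the kind a loss of carbon dioxide from a beta-lactone ([2+2] cycloreversion to an alkene): -14.9 kcal/mol, 59%; 135 steps of the kind a 1,3-borotropic shift of an allylboron compound: +4.5 kcal/mol, 54%. In this step's class the bonds have come within 2 points of the class's median in eight of ten or more of the steps: so much to allow for on a next step of the class.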